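Study note, one ring closure, drawn here: `CC[N+:4](=[CH2:2])[C-:9](C#N)[C:3](C(F)F)=[O:6]>>CC[N:4]1[CH2:2][O:6][C:3](C(F)F)=[C:9]1C#N` C2 is a methylene end, double-bonded to N4, and N4 also carries the ethyl group and the formal plus charge. C9 stands next to N4, bears the cyano group and has the formal minus charge. C3 stands next to C9, carries the difluoromethyl group and is double-bonded to O6. Walking from C2 through N4, C9 and C3 brings me to O6, so the two ends of that chain are what join. The step drawn here, read from left to right, is a ring closure of an acyl azomethine ylide to a 4-oxazoline.

Reading the drawing: C2-O6 forms. N4-C2 drops to a single bond, C3-O6 drops to a single bond, and C9-C3 rises to a double bond. The product holds a five-membered ring and carries no formal charges.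

The saddle point and the minima on both sides were optimised at B3LYP-D3(BJ)/def2-SVP, and each other level in these notes is a single point on those structures. So, two open questions. How high is the barrier for this closure at the level of the geometry? And how far does the number differ from one level to the next? The level is B3LYP-D3(BJ)/def2-SVP in the gas phase, the energies are given in electronic energy and a barrier is counted from the reactant at its lowest located minimum, unless something else is named.

Start at home base. The calculation puts the closure at a 10.3 kcal/mol barrier at B3LYP-D3(BJ)/def2-SVP in the gas phase, in electronic energy, above the reactant at its lowest located minimum. For the whole step it gives a reaction energy of -0.7 kcal/mol at B3LYP-D3(BJ)/def2-SVP in the gas phase, in electronic energy, between the reactant and the product, each at its lowest located minimum.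

Next, one functional for another, with the basis set kept. This single point yields a 10.7 kcal/mol barrier at B3LYP/def2-SVP//B3LYP-D3(BJ)/def2-SVP in the gas phase, in electronic energy, above the reactant at its lowest located minimum. Beside it stands a reaction energy of -1.4 kcal/mol at B3LYP/def2-SVP//B3LYP-D3(BJ)/def2-SVP in the gas phase, in electronic energy, between the reactant and the product, each at its lowest located minimum. Going from B3LYP-D3(BJ)/def2-SVP to B3LYP/def2-SVP//B3LYP-D3(BJ)/def2-SVP, in electronic energy in the gas phase, moves the barrier, counted from the reactant at its lowest located minimum, by 0.4 kcal/mol: the two values count as about the same.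

Then one basis set for another. Here the closure comes out with a 9.5 kcal/mol barrier at B3LYP-D3(BJ)/6-31G(d)//B3LYP-D3(BJ)/def2-SVP in the gas phase, in electronic energy, above the reactant at its lowest located minimum. The step as a whole has a reaction energy of -1.7 kcal/mol at B3LYP-D3(BJ)/6-31G(d)//B3LYP-D3(BJ)/def2-SVP in the gas phase, in electronic energy, between the reactant and the product, each at its lowest located minimum. Going from B3LYP-D3(BJ)/def2-SVP to B3LYP-D3(BJ)/6-31G(d)//B3LYP-D3(BJ)/def2-SVP, in electronic energy in the gas phase, moves the barrier, counted from the reactant at its lowest located minimum, by 0.8 kcal/mol: the two values count as about the same.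

Last on my page, functional and basis set both change. That single point delivers an 11.5 kcal/mol barrier at M06-2X/def2-TZVP//B3LYP-D3(BJ)/def2-SVP in the gas phase, in electronic energy, above the reactant at its lowest located minimum. With it comes a reaction energy of -5.1 kcal/mol at M06-2X/def2-TZVP//B3LYP-D3(BJ)/def2-SVP in the gas phase, in electronic energy, between the reactant and the product, each at its lowest located minimum. Going from B3LYP-D3(BJ)/def2-SVP to M06-2X/def2-TZVP//B3LYP-D3(BJ)/def2-SVP, in electronic energy in the gas phase, raises the barrier, counted from the reactant at its lowest located minimum, by 1.2 kcal/mol.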